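`C[Si:2](C)(C)[C:3](c1cccc(C#N)c1)=[O:6]>>C[Si:2](C)(C)[O:6][C:3]c1cccc(C#N)c1`

`COC[C:3](=[O:6])[Si:2](C)(C)C>>COC[C:3][O:6][Si:2](C)(C)C`

Read from left to right, both reactions drawn here are of one class: each is a 1,2-shift of silicon from carbon to oxygen in an acylsilane.

One thing differs between the two starting materials: the group on C3, a reacting atom that gives up a bond in the shift. In the 3-cyanophenyl member that group is a benzene ring joined to C3 through one ring carbon, with a cyano group on a ring carbon meta to that link. The cyano group therefore stands out on the ring, away from the reacting atoms. In the methoxymethyl member the group on C3 is a methylene carbon, and that methylene carries the oxygen of a methoxy group. The rest of each molecule is the same: C3 is double-bonded to O6 and single-bonded to Si2, and Si2 bears three methyl groups. The bond changes are also shared by both reactions. Si2-O6 forms, Si2-C3 breaks, and C3-O6 drops to a single bond. Each product is a siloxycarbene: O6 links Si2 to C3, and C3 is left with two bonds, one to O6 and one to the group that differs, with no hydrogen on it.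

All barriers here are electronic energies in the gas phase; two barriers that lie 1.0 kcal/mol or less apart count as too close to call; the two barriers have one kind of zero: the reactant at its lowest located minimum; the geometries come from B3LYP-D3(BJ)/def2-SVP for both levels.

At B3LYP-D3(BJ)/def2-SVP, the 3-cyanophenyl member has a barrier of 36.2 kcal/mol and the methoxymethyl member one of 39.7 kcal/mol: the two lie 3.5 kcal/mol apart, and the 3-cyanophenyl member has the lower barrier.

At ωB97M-V/def2-TZVP the calculation gives 29.5 kcal/mol for the 3-cyanophenyl member and 32.1 kcal/mol for the methoxymethyl member: the 3-cyanophenyl member has the lower one, by 2.6 kcal/mol.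

The change from B3LYP-D3(BJ)/def2-SVP to ωB97M-V/def2-TZVP moves the 3-cyanophenyl member's barrier by -6.7 kcal/mol and the methoxymethyl member's by -7.6 kcal/mol: the gap (the methoxymethyl member's barrier less the 3-cyanophenyl member's) goes from +3.5 kcal/mol to +2.6 kcal/mol and so moves by 0.9 kcal/mol.

Over 98 counted pairs, made of 80 reactions of this class, the median size of a barrier's move is 6.8 kcal/mol, that of a gap's move 0.5 kcal/mol; 1.0 kcal/mol or less holds for eight of ten gaps; of the 60 pairs whose gap is called at B3LYP-D3(BJ)/def2-SVP, the order is kept at ωB97M-V/def2-TZVP by 54, turned round by none and too close to call for 6; the count holds this pair too.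

Turning to a further pair of the class, take the gap at B3LYP-D3(BJ)/def2-SVP as the estimate of the gap at ωB97M-V/def2-TZVP, usually to within 1.0 kcal/mol; a barrier by itself moves by 6.8 kcal/mol in the median, at least twice as far as a gap (0.5 kcal/mol); the 1.0 kcal/mol comes from the spread of the gaps' moves and holds nothing of the error of either level.

For this pair the gap's move is 0.9 kcal/mol: within the 1.0 kcal/mol of eight in ten; the 3-cyanophenyl member has the lower barrier at B3LYP-D3(BJ)/def2-SVP and at ωB97M-V/def2-TZVP alike: the order holds.

How often such an estimate holds was counted on some computed cases of the class; for further cases it may hold less often.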